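In `C=C[C:9](=[CH2:6])[NH2:5].C[NH:7][CH:4]=O>>[H]/[N:5]=[C:9](/C=C)[CH2:6][NH:7]C.O=[CH2:4]`, the bonds to be made are C4-H5 and N7-C6, and the bonds to be broken are N5-H5 and N7-C4. Read off the drawing, H5 passes from the amino nitrogen N5 of the diene to the formyl carbon C4, and the amide nitrogen N7 passes from C4 to the methylene carbon C6. Two further bonds change in the same step: C9-N5 rises to a double bond and C9-C6 drops to a single bond. The product side thus holds an imine at C9, with the methylamino group now on C6, and formaldehyde.

At the saddle point the reacting atoms H5, N5, C9, C6, N7 and C4 form a ring of six atoms. That saddle point and the minima on both sides were optimised at B3LYP-D3(BJ)/def2-SVP in the gas phase, and each other level discussed here is a single point on those structures. What does each of these other levels do to the barrier, and by how much? How high is the barrier at each level? And what is the reaction energy at each?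

For what follows, unless something else is named, an energy here is an electronic energy at B3LYP-D3(BJ)/def2-SVP in the gas phase, and a barrier is counted from the separated molecules. Begin with the dispersion term. At B3LYP-D3(BJ)/def2-SVP, in electronic energy, the D3(BJ) dispersion term lowers the barrier, counted from the separated molecules, by 7.2 kcal/mol. Two shifts remain. Set against B3LYP-D3(BJ)/def2-SVP, M06-2X/def2-TZVP//B3LYP-D3(BJ)/def2-SVP raises the barrier, counted from the separated molecules, by 8.9 kcal/mol, both in electronic energy in the gas phase. The last shift stands on the same structures. Set against B3LYP-D3(BJ)/def2-SVP, ωB97M-V/def2-TZVP//B3LYP-D3(BJ)/def2-SVP raises the barrier, counted from the separated molecules, by 11.1 kcal/mol, both in electronic energy in the gas phase.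

Now the barriers themselves, beginning at the level of the geometry and taking the others in the same order. The barrier in electronic energy above the separated molecules in the gas phase, always with the saddle point and the minima on both sides as optimised at B3LYP-D3(BJ)/def2-SVP, comes to 68.8 kcal/mol at B3LYP-D3(BJ)/def2-SVP, 76.0 kcal/mol at B3LYP/def2-SVP, 77.6 kcal/mol at M06-2X/def2-TZVP and 79.9 kcal/mol at ωB97M-V/def2-TZVP.

The remaining question concerns the two ends of the step, the amino diene with the amide on one side and the imine with formaldehyde on the other. The calculation yields a reaction energy in electronic energy between the separate, relaxed molecules of the two sides at B3LYP-D3(BJ)/def2-SVP in the gas phase that comes to 28.2 kcal/mol. Next in the same order stands a reaction energy in electronic energy between the separate, relaxed molecules of the two sides at B3LYP/def2-SVP//B3LYP-D3(BJ)/def2-SVP in the gas phase that comes to 29.8 kcal/mol. Then comes a reaction energy in electronic energy between the separate, relaxed molecules of the two sides at M06-2X/def2-TZVP//B3LYP-D3(BJ)/def2-SVP in the gas phase that comes to 27.4 kcal/mol. The series closes with a reaction energy in electronic energy between the separate, relaxed molecules of the two sides at ωB97M-V/def2-TZVP//B3LYP-D3(BJ)/def2-SVP in the gas phase that comes to 26.0 kcal/mol.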